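`C[C@:3]1(c2ccccc2F)[CH2:4][C:9](=O)[O:6]1`

The bonds to keep an eye on are C4-C3, O6-C9, C4-C9 and C3-O6, and the reaction that holds them is `C[C@:3]1(c2ccccc2F)[CH2:4][C:9](=O)[O:6]1>>C[C:3](c1ccccc1F)=[O:6].O=[C:9]=[CH2:4]`. The step drawn here, read from left to right, is a [2+2] cycloreversion of a beta-lactone to a ketene and a carbonyl compound. Two of these bonds break: C4-C3 and O6-C9. No bond forms between atoms that were apart. The other two bonds are present on both sides of the arrow and change their order: C4-C9 rises to a double bond, and C3-O6 rises to a double bond.

Start with the starting material as drawn. The reactant, `C[C@:3]1(c2ccccc2F)[CH2:4][C:9](=O)[O:6]1`, is a beta-lactone: a four-membered ring of three carbons and one oxygen, with a carbonyl group on one of the carbons. Now walk round that ring by its labels. C3 is bonded to O6 and to C4, C4 is bonded to C9, and C9 is bonded to O6 and carries the carbonyl oxygen outside the ring.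

Next, the groups on the reacting atoms. C3 carries all the substituents: a methyl group and an ortho-fluorophenyl group, which is a benzene ring with fluorine on the carbon next to the one attached to C3. With O6 and C4, that gives C3 four different neighbours, and it is a stereocentre as drawn. C4 is a plain methylene carbon with two hydrogens. C9 is the lactone carbonyl carbon and O6 is the ring oxygen of the ester, and neither bears any further group.

Then read the two fragments off the drawing. Cutting C4-C3 and O6-C9 splits the ring across, with C3 and O6 going one way and C4 and C9 the other. C3 keeps its methyl and aryl groups and now holds O6 as a carbonyl oxygen. That fragment is the aryl methyl ketone `CC(=O)c1ccccc1F`, and it has no stereocentre. C4 and C9 leave as ketene, `[CH2:4]=[C:9]=O`, in which C9 keeps its carbonyl oxygen. One molecule goes in and two come out. The question left is where along the path the saddle point lies for this lactone.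

How far a bond has come means the share that it has made of its change in Wiberg bond order between the path's two ends; energies are electronic, at B3LYP-D3(BJ)/def2-SVP, in the gas phase, counted from the minimum at the reactant end of the path. 48.7 kcal/mol is the barrier, +22.0 kcal/mol the reaction energy. At the saddle point C4-C3 measures 2.41 Å (bond order 0.28) and O6-C9 measures 1.62 Å (bond order 0.59). On the mean the two breaking bonds have come 57% of their way at the saddle point; the 143 steps of its class computed alike show a median of 62%, eight of ten between 55% and 68%: this step lies inside that span. Halved at the median of their reaction energies, +25.4 kcal/mol, these steps show a median of 57% at the saddle points of the less uphill half and of 65% in the other half: in this class the bonds have come less far at the saddle points of the less uphill steps; this step is of the less uphill half. Its class beside two others computed alike, in the order of their median reaction energies; each gives that median and the median of how far the bonds have come at the saddle points: an epoxidation of an alkene by a peracid (the Prilezhaev reaction), 120 steps: -52.6 kcal/mol, 28%; a [2+2] cycloaddition of a ketene with a carbonyl compound to a beta-lactone, 342 steps: -30.7 kcal/mol, 34%; this step's class, 143 steps: +25.4 kcal/mol, 62%. A next step of this step's class has 7 points to allow for around the class's median: eight of ten or more of its steps keep within that; less far the less uphill that next step is.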